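The reacting atoms of `CC(C)C[CH2:6][C:8](=O)[CH:4]=[N+:1]=[N-:5]` sit in a short row. C8 is the carbonyl carbon; it carries the oxygen atom and the methylene carbon C6, which is the end of a branched alkyl chain. C4, a carbon bearing one hydrogen, stands next to C8 and carries the diazo group, with N1 bonded to C4 and N5 at the terminus. The branched chain beyond C6 holds no reacting atom. The whole change, with its labels, is `CC(C)C[CH2:6][C:8](=O)[CH:4]=[N+:1]=[N-:5]>>CC(C)C[CH2:6][CH:4]=[C:8]=O.[N:1]#[N:5]`.

Reading across the arrow, C4-N1 breaks, and N1 with N5 leaves as `[N:1]#[N:5]`. C6-C8 breaks and C6-C4 forms, so the chain at C6 changes its carbon partner from C8 to C4. C8-C4 rises to a double bond in `CC(C)CCC=C=O`, and N1-N5 rises to a triple bond. One bond thus forms and two break, all within a single labelled step.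

The drawn structures leave three matters open. Where along the path does the transition state lie? How high does it stand? And do the bonds change together or one after the other?

Two conventions apply to what comes next. For the bonds, bond orders are Wiberg bond orders in the IAO basis. For the path, energies are given in electronic energy at B3LYP-D3(BJ)/def2-SVP in the gas phase, unless something else is named, and a barrier is counted from the minimum at the reactant end of the path.

The position of the saddle point comes from the progress of the bonds: the transition state comes at 35% of the stretch of the path in which the bonds change, and judged by how far the bond changes have come, the transition state is early. The climb to that saddle point comes out as a barrier in electronic energy above the minimum at the reactant end of the path at B3LYP-D3(BJ)/def2-SVP in the gas phase that comes to 43.1 kcal/mol. Beside it stands a barrier in electronic energy above the minimum at the reactant end of the path at ωB97M-V/def2-TZVP//B3LYP-D3(BJ)/def2-SVP in the gas phase that comes to 34.2 kcal/mol.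

The next place to look lies beyond the saddle point, at the three bonds around C4 and C6: the one to the departing nitrogen, the one being made and the one being given up. Beyond the saddle point, at 50% of the stretch of the path in which the bonds change the electronic energy at B3LYP-D3(BJ)/def2-SVP in the gas phase is 41.1 kcal/mol above the minimum at the reactant end of the path, with C6-C4 at 2.09 Å (bond order 0.34), C6-C8 at 1.68 Å (0.63), C4-N1 at 2.37 Å (0.09).

The question of sequence can now be taken up for these same three bonds. In the calculation, along the path C4-N1 changes before C6-C4, and along the path C6-C8 lags behind C4-N1. Each bond also has its own mark on the path: C4-N1 is half changed at 17% of the stretch of the path in which the bonds change, C6-C8 is half changed at 58% of that stretch, and C6-C4 is half changed at 62% of that stretch. Along the path the bonds change in one stage.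

What remains to look at is the product end of the path, with the chain now on C4 and the two nitrogen atoms gone from it. Close to that end, at 99% of the stretch of the path in which the bonds change the electronic energy at B3LYP-D3(BJ)/def2-SVP in the gas phase is 2.4 kcal/mol below the minimum at the reactant end of the path, with C6-C4 at 1.57 Å (bond order 0.90), C6-C8 at 2.16 Å (0.08), C4-N1 at 2.95 Å (0.00).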